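Question: how does `C/C=N/C(C)(N)C(C)C` split into `CC/N=C(\C)N` and `C=CC`, where on the path does the transition state lie, and how high is the barrier?

Start with the groups on the reacting atoms. With labels the reactant is `C/[CH:9]=[N:8]/[C:6](C)(N)[CH:7](C)[CH3:1]`. C6 carries a methyl group and an amino group, and it is joined to the imine nitrogen N8 and to C7. C7 bears a methyl group and the methyl carbon C1, which holds H1. C9, the imine carbon, carries a methyl group and one hydrogen. Read round, H1, C1, C7, C6, N8 and C9 make the ring of six atoms that the reacting atoms form at the transition state.

The drawn products fix the changes. C9-H1 forms. C1-H1 breaks and C6-C7 breaks. C7-C1 rises to a double bond, which gives propene. C6-N8 rises to a double bond, and C9-N8 drops to a single bond.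

From the structures alone a forecaster expected a single pass through one transition state, with no intermediate hidden on the way. The forecaster reasoned that the amino group on C6 would support that carbon as its bond to C7 stretches. It reasoned that the link between the amino nitrogen and N8 in the nitrogen product should already be felt at the top of the climb. The forecaster thought that the methyl group on C7 would help the emerging alkene, and that an imine should take up a hydrogen more readily than an all-carbon partner. The forecaster concluded that the barrier should lie below that of an unassisted fragmentation of this kind. On the sequence, it expected the hydrogen transfer to run ahead of the carbon-carbon cleavage, since the demand on C6 would build only once H1 has begun to move. The forecaster pictured both fragments still bound at the top, so the transition state should be central.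

Now follow the path. Two conventions apply throughout: unless something else is named, an energy here is an electronic energy at B3LYP-D3(BJ)/def2-SVP in the gas phase, and a barrier is counted from the minimum at the reactant end of the path, and bond orders are Wiberg bond orders in the IAO basis and charges are IAO charges.

Look at the three bonds that form or break, near the reactant end of the stretch: at 4% of the stretch of the path in which the bonds change the electronic energy at B3LYP-D3(BJ)/def2-SVP in the gas phase is 17.6 kcal/mol above the minimum at the reactant end of the path, with C9-H1 at 2.03 Å (bond order 0.03), C1-H1 at 1.09 Å (0.93), C6-C7 at 1.79 Å (0.83).

The next place to look is the top of the profile, again at H1 between its two carbons and at the gap between C6 and C7: at 60% of that stretch the energy is 45.4 kcal/mol, with C9-H1 at 1.44 Å (bond order 0.39), C1-H1 at 1.32 Å (0.53), C6-C7 at 2.36 Å (0.30).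

Regarding the location of that top, the blind forecast that the transition state would be central holds: judged by how far the bond changes have come, the transition state is central. The forecast that the path would run in one stage holds: the path runs in one stage.

Do the bonds change one after the other? Turning to the sequence: the forecast that C1-H1 would change before C6-C7 along the path has the numbers leaning against it: they put C6-C7 ahead, though not by enough on every measure for a firm call.

What remains is the height. The path's own profile yields a 45.4 kcal/mol barrier in electronic energy above the minimum at the reactant end of the path at B3LYP-D3(BJ)/def2-SVP in the gas phase. A single-point energy on the same geometries gives a 55.9 kcal/mol barrier in electronic energy above the minimum at the reactant end of the path at ωB97M-V/def2-TZVP//B3LYP-D3(BJ)/def2-SVP in the gas phase. As to the height of the climb, the blind forecast of 32.0 kcal/mol for the barrier in electronic energy above the minimum at the reactant end of the path at B3LYP-D3(BJ)/def2-SVP in the gas phase was 13.4 kcal/mol too low.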